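`Cl[C:9]([CH:4]=[CH2:8])=[CH2:3].C[C:2]([N+](=O)[O-])=[CH2:6]`

In each of the four paths the reacting atoms form a ring of six at the transition state: C3, C9, C4 and C8 of the diene `Cl[C:9]([CH:4]=[CH2:8])=[CH2:3]`, and C2 and C6 of the nitroalkene `C[C:2]([N+](=O)[O-])=[CH2:6]`. The chlorine stands on C9. The methyl group and the nitro group both stand on C2, while C6 is an unsubstituted methylene end. The fork lies in which end of the diene meets which end of the alkene. On the two meta paths C8-C6 and C3-C2 form, as in `Cl[C:9]([CH:4]=[CH2:8])=[CH2:3].C[C:2]([N+](=O)[O-])=[CH2:6]>>C[C@@:2]1([N+](=O)[O-])[CH2:3][C:9](Cl)=[CH:4][CH2:8][CH2:6]1`, and the product is drawn as `C[C@:2]1([N+](=O)[O-])[CH2:6][CH2:8][CH:4]=[C:9](Cl)[CH2:3]1` for the endo meta approach or `C[C@@:2]1([N+](=O)[O-])[CH2:6][CH2:8][CH:4]=[C:9](Cl)[CH2:3]1` for the exo meta approach. These are mirror images, and each approach gives both enantiomers. On the two para paths C8-C2 and C3-C6 form, and both approaches end at `C[C@@:2]1([N+](=O)[O-])[CH2:8][CH:4]=[C:9](Cl)[CH2:3][CH2:6]1`. In every case C8-C4, C9-C3 and the alkene bond between C2 and C6 each drop to a single bond, and C4-C9 rises to a double bond.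

Three questions are open. How unequal are the two new bonds at each saddle point? How far along the change in bonding does each saddle point lie? And how high is each barrier from the common zero?

The geometries come first, taken in the order endo meta, exo meta, endo para, exo para. For the first of these, C3-C2 at the transition state of the endo meta path, 2.45 Å, is longer than C8-C6, 2.12 Å. Its exo partner keeps the same two contacts, and C3-C2 at the transition state of the exo meta path, 2.44 Å, is longer than C8-C6, 2.12 Å. With the regiochemistry switched, C3-C6 at the transition state of the endo para path, 2.08 Å, is shorter than C8-C2, 2.53 Å. In the remaining approach, C3-C6 at the transition state of the exo para path, 2.07 Å, is shorter than C8-C2, 2.53 Å. In all four structures the contact that involves the substituted carbon C2 can be read against the one that involves C6.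

Distances alone do not say how far a bond has come. For that purpose, bond orders are Wiberg bond orders in the IAO basis, at B3LYP-D3(BJ)/def2-SVP. By this measure, on average the two forming bonds stand at 33% of their change in bond order at the transition state of the endo meta path, and on average the two forming bonds stand at 33% of their change in bond order at the transition state of the endo para path. As to position along the path, the transition state is early in all four paths. Which of the two new bonds has come further on the para paths? The bond orders show that at the transition state of the endo para path, C8-C2 is less advanced than C3-C6, and likewise C3-C6 is further along than C8-C2 at the transition state of the exo para path. A single index of how evenly the bonds change can be set side by side for the four saddle points; in rising order of the synchronicity at the transition state: the endo para path, 0.65, and the exo para path, 0.65, about the same; the endo meta path, 0.74, and the exo meta path, 0.76, about the same.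

Now the energies. Throughout, the level is ωB97M-V/def2-TZVP//B3LYP-D3(BJ)/def2-SVP in the gas phase and the energies are given in electronic energy, unless something else is named; a barrier is counted from the separated molecules. The endo meta path has an 18.6 kcal/mol barrier in electronic energy above the separated molecules at ωB97M-V/def2-TZVP//B3LYP-D3(BJ)/def2-SVP in the gas phase on the endo meta path. The exo meta path shows a 17.9 kcal/mol barrier in electronic energy above the separated molecules at ωB97M-V/def2-TZVP//B3LYP-D3(BJ)/def2-SVP in the gas phase on the exo meta path. The endo para path comes to a 17.5 kcal/mol barrier in electronic energy above the separated molecules at ωB97M-V/def2-TZVP//B3LYP-D3(BJ)/def2-SVP in the gas phase on the endo para path. The exo para path has a 17.3 kcal/mol barrier in electronic energy above the separated molecules at ωB97M-V/def2-TZVP//B3LYP-D3(BJ)/def2-SVP in the gas phase on the exo para path. The four values span a range of 1.3 kcal/mol between the lowest and the highest value of the barrier in electronic energy above the separated molecules at ωB97M-V/def2-TZVP//B3LYP-D3(BJ)/def2-SVP in the gas phase in the series. Across the regiochemical divide, going from the exo para path to the endo meta path raises the barrier in electronic energy above the separated molecules at ωB97M-V/def2-TZVP//B3LYP-D3(BJ)/def2-SVP in the gas phase by 1.3 kcal/mol, from 17.3 kcal/mol to 18.6 kcal/mol. Do the product sides separate the paths? The calculation places them, in rising order of the reaction energy in electronic energy between the separate, relaxed molecules of the two sides at ωB97M-V/def2-TZVP//B3LYP-D3(BJ)/def2-SVP in the gas phase: the endo para path, -50.7 kcal/mol, and the exo para path, -50.7 kcal/mol, and the endo meta path, -50.5 kcal/mol, and the exo meta path, -50.5 kcal/mol, about the same.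

What remains is the pair of para approaches, which share their bonds and their product. For these, the barrier in electronic energy above the separated molecules at ωB97M-V/def2-TZVP//B3LYP-D3(BJ)/def2-SVP in the gas phase of the exo para path and that of the endo para path lie 0.2 kcal/mol apart, which counts as about the same. On the computed electronic energies, the exo para path and the endo para path lie too close to name a winner.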